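I start with the rings and the bond that joins them. `[c:1]1([c:6](Cl)cc(Cl)c(Cl)[cH:7]1)-[n:3]1/[c:2](=N/C(=O)c2ccc(OC)cc2)sc[c:5]1[CH3:8]`, case A, has a five-membered ring holding sulfur and nitrogen, and its ring nitrogen N3 is bonded directly to C1 of a benzene ring carrying chlorines. A benzoyl group with a methoxy tail hangs off the exocyclic nitrogen on C2. `c1cc2n[c:12]([n:9](-[c:13]3[c:15](ccc([cH:10]3)C(=O)O)Cl)[c:14]2cc1)[NH:11]C(Nc1c(cccc1C(C)C)C(C)C)=O`, case B, has a five-membered ring fused to a benzene ring, and its ring nitrogen N9 is bonded directly to C13 of a separate benzene ring carrying a carboxylic acid group. A urea link runs from C12 out to a benzene ring with isopropyl groups.

The source of both energies and geometries is a neural network potential named OrbMol v2. I see the same join in each drawing: a ring nitrogen tied to a benzene carbon. The step, each time, is a biaryl-type turn through the plane. I picture the ring edges swinging past each other, and I track who meets whom. The frames differ: sulfur sits in the five-membered ring of the first drawing, while the second has a fused benzene ring instead.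

I walk around the first axis, atom by atom. Around N3-C1 of case A, C2 bears a nitrogen substituent, C5 bears a methyl group, C7 bears a hydrogen and C6 bears a chlorine. In the flat form of case A C5 lines up with C7, and C2 with C6. Where C5 of case A passes C7, H8···H7 closes to 1.90 Å at the top. The twist about N3-C1 of case A reads 8° at the top, against about 85° at the outset and about 90° at the finish.

Then I repeat the walk on the fused system. Of the four atoms beside the axis of case B, C14 belongs to a fused ring, C12 bears a nitrogen substituent, C10 bears a hydrogen and C15 bears a chlorine. In the flat form of case B C12 lines up with C10, and C14 with C15. Where C12 of case B passes C10, N11···H10 closes to 2.04 Å at the top. At the top the twist of one ring against the other of case B comes to 12°; it is about 75° at the outset and about 60° at the finish.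

Now I turn to the energies. Gas-phase electronic energy is meant, counted from the first minimum. I read a climb of 34.3 kcal/mol to the saddle point for case A and a 27.3 kcal/mol barrier for case B. Each barrier comes from one starting conformer only. The end of case A lies at 0.0 kcal/mol against the start, which counts as level. The end minus the start of case B comes to 0.2 kcal/mol, and the two count as level. I set the tops side by side. The barrier of case A is 7.0 kcal/mol higher than that of case B. I look back at the drawings, where each ring pair carries its own set of groups. These are different molecules, so a gap in barrier need not come from the axis alone. I also keep the parent method in view. The potential approximates ωB97M-V with def2-TZVPD. My last note concerns the route. Each molecule has a single located transition state here, and more may exist.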